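`COc1ccc([C:9]#[C:2][C@@H:8](C)[O:1][CH:3]=[CH2:7])cc1`

Start with what you can read off the drawing. The ether oxygen O1 sits between two carbons: C3, the inner carbon of a vinyl group that ends in C7, and C8, which bears a methyl group and a hydrogen. C8 is bonded to C2, and C2 is joined by a triple bond to C9, which carries a para-methoxyphenyl ring.

Here is the step as drawn: `COc1ccc([C:9]#[C:2][C@@H:8](C)[O:1][CH:3]=[CH2:7])cc1>>COc1ccc([C:9]([CH2:7][CH:3]=[O:1])=[C:2]=[CH:8]C)cc1`.

As drawn, from left to right, this step is a propargyl Claisen-type [3,3]-sigmatropic rearrangement to an allene. In the computed transition state, the group on the carbon losing its bond to oxygen is pseudo-equatorial: seen along the breaking bond, it lies farther than that carbon's hydrogen from the carbon beyond the oxygen; the pseudo-axial arrangement was not computed, so this barrier is that of the pseudo-equatorial arrangement alone and is not shown to be the reaction's lowest.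

What changes between the two sides? The new bond C7-C9 forms and O1-C8 breaks. C3-O1 rises to a double bond, C7-C3 drops to a single bond and C8-C2 rises to a double bond. C2-C9 is drawn triple on the left and double on the right. The product has an allene across C9, C2 and C8, and C3 ends as an aldehyde carbon. At the transition state, the reacting atoms O1, C3, C7, C9, C2 and C8 form a ring of six atoms.

What would a blind forecaster expect from these structures alone? The forecaster reasoned that the aryl group on C9 should stabilise the partial radical or polar character developing there. It reasoned that the para-methoxy group should add electron donation at that position. The forecaster argued that the methyl on C8 should help O1-C8 loosen as positive character builds at C8. The forecaster thought that the linear alkyne must bend toward the allene geometry at some cost, and that this cost should roughly balance the substituent help. For the overall energy, the forecaster expected a downhill step from the strength of the new carbon-oxygen double bond. It reasoned that the allene should give back part of that gain. The forecaster assumed that conjugation of the allene with the aryl ring and the methyl at its end should recover some of it.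

Now to the calculation. What follows is electronic energy at ωB97M-V/def2-TZVP on geometries from B3LYP-D3(BJ)/def2-SVP in the gas phase wherever nothing else is named, with each barrier counted from the reactant at its lowest located minimum. How high is the saddle point? The calculation gives a 33.7 kcal/mol barrier in electronic energy above the reactant at its lowest located minimum at ωB97M-V/def2-TZVP//B3LYP-D3(BJ)/def2-SVP in the gas phase. The blind forecast of 28.5 kcal/mol for the barrier in electronic energy above the reactant at its lowest located minimum at ωB97M-V/def2-TZVP//B3LYP-D3(BJ)/def2-SVP in the gas phase lies 5.2 kcal/mol under the calculated value.

Zero-point energy is the energy of vibration that a molecule keeps even in its lowest state. With that term you reach a 31.6 kcal/mol barrier in electronic energy with zero-point energy above the reactant at its lowest located minimum at ωB97M-V/def2-TZVP//B3LYP-D3(BJ)/def2-SVP in the gas phase. Enthalpy brings a 31.5 kcal/mol barrier in enthalpy above the reactant at its lowest located minimum at ωB97M-V/def2-TZVP//B3LYP-D3(BJ)/def2-SVP in the gas phase. The harmonic free energy gives you a 32.2 kcal/mol barrier in free energy (harmonic, 1 atm) above the reactant at its lowest located minimum at ωB97M-V/def2-TZVP//B3LYP-D3(BJ)/def2-SVP in the gas phase. Treat the low modes by Grimme's scheme and you have a 32.0 kcal/mol barrier in free energy (low modes after Grimme, 1 atm) above the reactant at its lowest located minimum at ωB97M-V/def2-TZVP//B3LYP-D3(BJ)/def2-SVP in the gas phase. And the standard state? Here you find a 32.2 kcal/mol barrier in free energy (harmonic, 1 M) above the reactant at its lowest located minimum at ωB97M-V/def2-TZVP//B3LYP-D3(BJ)/def2-SVP in the gas phase, and beside it a 32.0 kcal/mol barrier in free energy (low modes after Grimme, 1 M) above the reactant at its lowest located minimum at ωB97M-V/def2-TZVP//B3LYP-D3(BJ)/def2-SVP in the gas phase.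

From where is all this counted? So far every barrier has started from the reactant at its lowest located minimum. The minimum at the reactant end of the path is a second starting point. Counted from there, you find a 32.2 kcal/mol barrier in electronic energy above the minimum at the reactant end of the path at ωB97M-V/def2-TZVP//B3LYP-D3(BJ)/def2-SVP in the gas phase.

Where does the step lead? You first meet a reaction energy in electronic energy between the minima at the two ends of the path at B3LYP-D3(BJ)/def2-SVP in the gas phase that comes to -19.6 kcal/mol. Then you have a reaction energy in electronic energy between the minima at the two ends of the path at ωB97M-V/def2-TZVP//B3LYP-D3(BJ)/def2-SVP in the gas phase that comes to -18.3 kcal/mol. The calculation also holds a reaction energy in electronic energy between the separate, relaxed molecules of the two sides at ωB97M-V/def2-TZVP//B3LYP-D3(BJ)/def2-SVP in the gas phase that comes to -18.1 kcal/mol. The blind forecast of -14.0 kcal/mol for the reaction energy in electronic energy between the separate, relaxed molecules of the two sides at ωB97M-V/def2-TZVP//B3LYP-D3(BJ)/def2-SVP in the gas phase lies 4.1 kcal/mol over the calculated value.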